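The bonds to make and break in `CC[S@@:9]([CH2:1][CH3:6])=[N:2]C(=O)c1cccc(F)c1>>[CH2:6]=[CH2:1].CC[S:9][NH:2]C(=O)c1cccc(F)c1` can be read straight off the drawing: H6-N2 forms, H6-C6 breaks and C1-S9 breaks. On the left, sulfur S9 carries two ethyl groups and the nitrogen N2, and N2 carries the benzoyl group with its fluorine. On the right, S9 keeps one ethyl group and N2 holds the former H6. The other ethyl group leaves as ethylene, with C1 and C6 as its two carbons, and C6-C1 rises to a double bond while S9-N2 drops to a single bond. H6 starts on C6, one carbon away from the carbon on sulfur, and ends on N2.

As drawn, from left to right, this step is a syn elimination of a sulfilimine over five centres, the nitrogen taking the beta hydrogen, giving an alkene and a sulfenamide.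

Anyone planning around this step has two plain questions. How high is the saddle point that carries H6 across? And how much does that figure change with the level used to work it out? Every structure here, the saddle point and the minima on both sides, was optimised at B3LYP-D3(BJ)/def2-SVP. Each of the four other levels is a single point on those geometries. The structures stay put from here on; only the energy recipe changes.

For this step, unless the sentence names something else, read every energy as electronic energy at B3LYP-D3(BJ)/def2-SVP in the gas phase and every barrier as measured from the reactant at its lowest located minimum. I want the change from each level before the barriers themselves. Start with a new basis set on the same functional: set against B3LYP-D3(BJ)/def2-SVP, B3LYP-D3(BJ)/def2-TZVP//B3LYP-D3(BJ)/def2-SVP raises the barrier, counted from the reactant at its lowest located minimum, by 4.2 kcal/mol; both barriers are in electronic energy in the gas phase. Now take a second functional with one basis set: set against B3LYP-D3(BJ)/def2-SVP, M06-2X/6-31G(d)//B3LYP-D3(BJ)/def2-SVP raises the barrier, counted from the reactant at its lowest located minimum, by 7.1 kcal/mol; both barriers are in electronic energy in the gas phase. With that functional on another basis set, set against B3LYP-D3(BJ)/def2-SVP, M06-2X/6-311+G(d,p)//B3LYP-D3(BJ)/def2-SVP raises the barrier, counted from the reactant at its lowest located minimum, by 5.8 kcal/mol; both barriers are in electronic energy in the gas phase. With a third functional, on the basis set of the first single point, set against B3LYP-D3(BJ)/def2-SVP, ωB97M-V/def2-TZVP//B3LYP-D3(BJ)/def2-SVP raises the barrier, counted from the reactant at its lowest located minimum, by 10.2 kcal/mol; both barriers are in electronic energy in the gas phase.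

Now for the heights, level by level. In the calculation, the saddle point starts from a 26.2 kcal/mol barrier at B3LYP-D3(BJ)/def2-SVP in the gas phase, in electronic energy, above the reactant at its lowest located minimum. The first single point has a 30.4 kcal/mol barrier at B3LYP-D3(BJ)/def2-TZVP//B3LYP-D3(BJ)/def2-SVP in the gas phase, in electronic energy, above the reactant at its lowest located minimum. The second functional brings a 33.3 kcal/mol barrier at M06-2X/6-31G(d)//B3LYP-D3(BJ)/def2-SVP in the gas phase, in electronic energy, above the reactant at its lowest located minimum. Its other basis set brings a 32.0 kcal/mol barrier at M06-2X/6-311+G(d,p)//B3LYP-D3(BJ)/def2-SVP in the gas phase, in electronic energy, above the reactant at its lowest located minimum. The third functional closes the series with a 36.4 kcal/mol barrier at ωB97M-V/def2-TZVP//B3LYP-D3(BJ)/def2-SVP in the gas phase, in electronic energy, above the reactant at its lowest located minimum.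

That leaves the two sides of the arrow, the starting sulfilimine against ethylene and the sulfenamide. What separates them at each level? The level of the geometries has a reaction energy of 2.6 kcal/mol at B3LYP-D3(BJ)/def2-SVP in the gas phase, in electronic energy, between the separate, relaxed molecules of the two sides. The first single point has a reaction energy of 5.4 kcal/mol at B3LYP-D3(BJ)/def2-TZVP//B3LYP-D3(BJ)/def2-SVP in the gas phase, in electronic energy, between the separate, relaxed molecules of the two sides. Next comes a reaction energy of 5.7 kcal/mol at M06-2X/6-31G(d)//B3LYP-D3(BJ)/def2-SVP in the gas phase, in electronic energy, between the separate, relaxed molecules of the two sides. Its partner on the other basis set is a reaction energy of 2.3 kcal/mol at M06-2X/6-311+G(d,p)//B3LYP-D3(BJ)/def2-SVP in the gas phase, in electronic energy, between the separate, relaxed molecules of the two sides. The series closes with a reaction energy of 6.6 kcal/mol at ωB97M-V/def2-TZVP//B3LYP-D3(BJ)/def2-SVP in the gas phase, in electronic energy, between the separate, relaxed molecules of the two sides.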